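Read from the structures as drawn, a furan ring and a carbonyl oxygen are what sit on the reacting atoms of `O=[c:5]1[o:1][c:4](-c2ccc(-c3ccccc3)o2)[n:3][s:7]1>>O=[C:5]=[O:1].c1ccc(-c2ccc([C:4]#[N+:3][S-:7])o2)cc1`. As drawn, from left to right, this step is a loss of carbon dioxide from a 1,3,4-oxathiazol-2-one to a nitrile sulfide. In the reactant, `O=[c:5]1[o:1][c:4](-c2ccc(-c3ccccc3)o2)[n:3][s:7]1`, the five-membered ring runs from C5 through O1, C4, N3 and S7 and back to C5. C5 carries the exocyclic carbonyl oxygen and has O1 and S7 as its ring neighbours, so this carbon is bound to three heteroatoms. C4 carries the furan ring, attached through a furan carbon adjacent to the furan oxygen; the other carbon adjacent to that oxygen bears a phenyl group. Of the five ring atoms, C4 is the only one with a carbon substituent. N3 is bound only to C4 and S7, and S7 only to N3 and C5, and no atom of this ring bears hydrogen. Two bonds break, C4-O1 and S7-C5, and the ring opens at these two places into two molecules. C5 leaves with O1 and the carbonyl oxygen as carbon dioxide, `O=[C:5]=[O:1]`, where C5-O1 rises to a double bond and C5 bears two doubly bound oxygens. The other molecule is `[S-:7][N+:3]#[C:4]c1ccc(-c2ccccc2)o1`: C4 keeps the furan ring, C4-N3 is drawn as a triple bond, N3 bears a formal positive charge and the terminal S7 a formal negative charge. These two formal charges stand on neighbouring atoms, and the molecule as drawn is neutral. No bond of the furan or phenyl ring is among the bonds that change. Barriers from the reactant at its lowest located minimum, in electronic energy, in the gas phase, on geometries optimised at B3LYP-D3(BJ)/def2-SVP. From M06-2X/def2-TZVP to ωB97M-V/def2-TZVP this step's barrier goes from 42.0 kcal/mol to 42.9 kcal/mol: by +0.9 kcal/mol. In its class, 170 steps computed alike, the same change comes to +1.1 kcal/mol in the median and to between +0.7 kcal/mol and +1.2 kcal/mol in eight of ten: this step lies inside that span. In eight of ten or more of these steps the class's median, added to the barrier at M06-2X/def2-TZVP, gave the barrier at ωB97M-V/def2-TZVP to within 0.4 kcal/mol: on a next step of the class computed alike allow for that much. For this step too the sum came within the allowance: 43.1 kcal/mol, 0.2 kcal/mol from its barrier at ωB97M-V/def2-TZVP; taken as it is, the barrier at M06-2X/def2-TZVP misses that at ωB97M-V/def2-TZVP by 0.9 kcal/mol; this step is itself among the 170 steps counted.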